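Let me look at what is drawn. The sulfine `N#CC[C:6](CC#N)=[S+:3][O-:1]` has C6 doubly bonded to S3, and S3 carries O1. Sulfur bears a formal plus and oxygen a formal minus. Two cyanomethyl groups sit on C6, and C6 carries nothing else besides S3. The partner is the alkyne `[CH:7]#[C:5]Cc1ncco1`. Its internal carbon C5 carries a methylene, and that methylene carries an oxazole ring. Its terminal carbon C7 carries hydrogen and no other group.

Now the reacting ends. The sulfine offers C6 and O1. The alkyne offers C5 and C7. Two ends can meet two ends in two ways, and that is the fork.

I write out one way: `N#CC[C:6](CC#N)=[S+:3][O-:1].c1coc(C[C:5]#[CH:7])n1>>N#CC[C:6]1(CC#N)[S:3][O:1][C:5](Cc2ncco2)=[CH:7]1`. Here C6-C7 forms and O1-C5 forms. I call this the substituted carbon at oxygen path. The oxazolylmethyl arm ends up on the ring carbon bonded to O1, as `N#CCC1(CC#N)C=C(Cc2ncco2)OS1` shows.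

I write out the other way: `N#CC[C:6](CC#N)=[S+:3][O-:1].c1coc(C[C:5]#[CH:7])n1>>N#CC[C:6]1(CC#N)[S:3][O:1][CH:7]=[C:5]1Cc1ncco1`. Here C6-C5 forms and O1-C7 forms. I call this the substituted carbon at carbon path. The arm ends up on the ring carbon bonded to C6, as `N#CCC1(CC#N)SOC=C1Cc1ncco1` shows.

Two bonds form on either path. In both products C6-S3 drops to a single bond, and C5-C7 drops from a triple to a double bond. At the transition state the reacting atoms form a ring of five atoms on both paths. The two paths share their atoms and part ways only in the pairing.

What would one expect from the structures? The forecaster reasoned that C6 would become a quaternary centre and would prefer the unsubstituted carbon C7. It thought that the two cyano groups would draw density out of the dipole and lower its empty orbital. It reasoned that this empty orbital would be concentrated on C6. It reasoned that the filled alkyne orbital would be largest on C7. Matching those two would put C6 on C7 and O1 on C5. The other pairing should mismatch the orbitals. The forecaster expected that the substituted carbon at oxygen path would have the lower barrier, and it guessed a figure for the gap.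

Barriers are counted from the separated molecules; unless something else is named they are given in electronic energy, in the gas phase, at ωB97M-V/def2-TZVP//B3LYP-D3(BJ)/def2-SVP. On the pairing of the ends, the blind forecast that the substituted carbon at oxygen path would have the lower barrier holds: the barrier in electronic energy above the separated molecules at ωB97M-V/def2-TZVP//B3LYP-D3(BJ)/def2-SVP in the gas phase on the substituted carbon at oxygen path, 17.5 kcal/mol, is lower than that on the substituted carbon at carbon path, 20.3 kcal/mol. The blind forecast of 2.5 kcal/mol for the gap by which the substituted carbon at oxygen path would lie below the other, both barriers taken in electronic energy above the separated molecules at ωB97M-V/def2-TZVP//B3LYP-D3(BJ)/def2-SVP in the gas phase, came out 0.3 kcal/mol too small, which counts as a hit.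

Now I walk each path to its transition state. The bond orders are of Wiberg's kind, in the IAO basis, at B3LYP-D3(BJ)/def2-SVP.

I take the substituted carbon at oxygen path and find lengths of 2.15 Å for C6-C7 and 2.24 Å for O1-C5 at the transition state of the substituted carbon at oxygen path. On average the two forming bonds stand at 31% of their change in bond order.

I turn to the substituted carbon at carbon path and find lengths of 2.29 Å for C6-C5 and 2.11 Å for O1-C7 at the transition state of the substituted carbon at carbon path. On average the two forming bonds stand at 30% of their change in bond order.

With both saddle points in hand, I weigh the fork. The barrier in electronic energy above the separated molecules at ωB97M-V/def2-TZVP//B3LYP-D3(BJ)/def2-SVP in the gas phase of the substituted carbon at oxygen path lies 2.8 kcal/mol below that of the substituted carbon at carbon path. The substituted carbon at oxygen path is favoured over the substituted carbon at carbon path, of the paths computed.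

How evenly do the two forming bonds share the work on each path? The synchronicity at the transition state of the substituted carbon at carbon path, 0.94, is larger than that at the transition state of the substituted carbon at oxygen path, 0.79.

Where do the saddle points stand along their paths? The transition state is early in both paths.

And the two ring products? The reaction energy in electronic energy between the separate, relaxed molecules of the two sides at ωB97M-V/def2-TZVP//B3LYP-D3(BJ)/def2-SVP in the gas phase on the substituted carbon at carbon path, -56.0 kcal/mol, is higher than that on the substituted carbon at oxygen path, -57.5 kcal/mol.

I check the barriers once more with the energies of the geometry step. As a final comparison, the barrier in electronic energy above the separated molecules at B3LYP-D3(BJ)/def2-SVP in the gas phase on the substituted carbon at oxygen path, 6.9 kcal/mol, is lower than that on the substituted carbon at carbon path, 8.0 kcal/mol.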